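`C[C:1]1(C)[S:5][CH:9]=[CH:6][CH:3]=[C:4]1c1cccc(C#N)c1>>C[C:1](C)=[C:4](c1cccc(C#N)c1)/[CH:3]=[CH:6]\[CH:9]=[S:5]`

`C[C:1]1(C)[S:5][CH:9]=[CH:6][CH:3]=[C:4]1Oc1ccccc1>>C[C:1](C)=[C:4](Oc1ccccc1)/[CH:3]=[CH:6]\[CH:9]=[S:5]`

Taken from left to right as drawn, the one reaction is a six-electron ring opening of a 2H-thiopyran, in which the bond from sulfur to the saturated ring carbon breaks, to an open-chain thiocarbonyl compound with a cis middle double bond and so is the other.

The single change between the two structures is the group on C4: the 3-cyanophenyl member has a phenyl ring bonded straight to C4 through a ring carbon, with a cyano group at the meta position of that ring, and the phenoxy member has an oxygen on C4 that carries an unsubstituted phenyl ring. The left-hand side of each reaction is a six-membered ring of one sulfur and five carbons. That ring runs S5, C1, C4, C3, C6, C9 and back to S5, with two methyl groups on the saturated carbon C1 and double bonds at C4-C3 and C6-C9. The right-hand side of each reaction is an open chain, with a carbon-sulfur double bond at one end and the two methyl groups on C1 at the other. The bond changes are the same for both members. S5-C1 breaks, which opens the ring. S5-C9 rises to a double bond, C1-C4 rises to a double bond, and C3-C6 rises to a double bond. C4-C3 drops to a single bond, and C6-C9 drops to a single bond. The changed group therefore sits on an atom whose bonds change, on both sides. On the left-hand side, C4 is bonded to C1, the carbon that holds the sulfur. On the right-hand side, C4 is one end of the new double bond to C1.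

Both reaction energies are defined alike: the difference between the reactant and the product, each at its lowest located minimum, with the left-hand side subtracted; which member has the lower, that is the more negative, reaction energy is said only for differences above 1.0 kcal/mol; the four numbers rest on the structures optimised at B3LYP-D3(BJ)/def2-SVP; neither the kind of energy nor the medium changes: each number is an electronic reaction energy in the gas phase.

At B3LYP-D3(BJ)/def2-SVP the 3-cyanophenyl member shows a reaction energy of 15.9 kcal/mol, the phenoxy member one of 13.8 kcal/mol, so that the phenoxy member lies 2.1 kcal/mol lower.

For the reaction energy at B3LYP-D3(BJ)/def2-TZVP the calculation returns 14.7 kcal/mol for the 3-cyanophenyl member and 13.0 kcal/mol for the phenoxy member: a difference of 1.7 kcal/mol, and the phenoxy member lies lower.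

The difference, the phenoxy member's reaction energy less the 3-cyanophenyl member's, is what a formal exchange would cost or give: the phenoxy member's reaction forwards together with the 3-cyanophenyl member's backwards.

The shifts from B3LYP-D3(BJ)/def2-SVP to B3LYP-D3(BJ)/def2-TZVP are -1.2 kcal/mol (the 3-cyanophenyl member) and -0.8 kcal/mol (the phenoxy member); the difference reads -2.1 kcal/mol at B3LYP-D3(BJ)/def2-SVP and -1.7 kcal/mol at B3LYP-D3(BJ)/def2-TZVP and so changes by 0.4 kcal/mol.

Within the class (263 counted pairs from 242 reactions), a pair's difference changes by a median of 0.4 kcal/mol, against 0.6 kcal/mol for a reaction energy alone, both as sizes; in eight pairs out of ten the change is 0.7 kcal/mol or less; of 222 pairs with a lower member at B3LYP-D3(BJ)/def2-SVP, that member is still the lower at B3LYP-D3(BJ)/def2-TZVP in 216, the other one in none, and the call is too close in 6; that count includes this pair.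

Looking ahead to the next pair of this class, the difference at B3LYP-D3(BJ)/def2-SVP is kept as the estimate at B3LYP-D3(BJ)/def2-TZVP, with 0.7 kcal/mol either way covering eight cases out of ten; the ranking is kept in 216 of 222 ranked pairs; the 0.4 kcal/mol of a difference compares with 0.6 kcal/mol for a reaction energy on its own: larger, though not double; the counts compare one setting with the other and give no verdict on either level.

In this pair the difference changes by 0.4 kcal/mol, within the rule's 0.7 kcal/mol; the phenoxy member stays the lower member, at B3LYP-D3(BJ)/def2-SVP and at B3LYP-D3(BJ)/def2-TZVP.

How often such an estimate holds was counted on some computed cases of the class; for further cases it may hold less often.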